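`CC(C)(C)[C:6]#[N+:9][CH-:3][C:7](C)=[O:8]>>CC(C)(C)[c:6]1[o:8][c:7](C)[cH:3][n:9]1`

`C[C:7](=[O:8])[CH-:3][N+:9]#[C:6]C1OCCO1>>C[c:7]1[o:8][c:6](C2OCCO2)[n:9][cH:3]1`

The two reactions shown share their class: either one, taken from left to right as drawn, is a ring closure of a C-acyl nitrile ylide to an oxazole.

The single change between the two reactions is the group on C6: the tert-butyl member carries a tert-butyl group, the 1,3-dioxolan-2-yl member a 1,3-dioxolan-2-yl group, a five-membered ring with two oxygen atoms, joined through the ring carbon that stands between those oxygens. On the left-hand side of each reaction stands an open-chain ylide. Its chain runs from C6, joined by a triple bond to N9, on to C3 and then to C7, the acetyl carbon, which holds O8 by a double bond. N9 bears a formal positive charge and C3 a formal negative charge. On the right-hand side stands a neutral oxazole, a five-membered ring of O8, C6, N9, C3 and C7. The right-hand side has one bond that the left-hand side lacks, C6-O8, which closes the ring; no bond between labelled atoms is gone. With the ring written in localised bonds, C6-N9 drops to a double bond, C7-O8 drops to a single bond and C3-C7 rises to a double bond. The changed group thus sits on an atom whose bonds change: the carbon of the triple bond on the left-hand side, the ring carbon between O8 and N9 on the right-hand side.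

The level B3LYP-D3(BJ)/def2-SVP and electronic energy are common to the four reaction energies; in the solvent model no structure is relaxed again: reactants and products stand as optimised in the gas phase; a difference of 1.0 kcal/mol or less is too close to call; above that, the lower reaction energy is the more negative or less positive one; a reaction energy is, for both members, the difference between the reactant and the product, each at its lowest located minimum, left-hand side subtracted from right-hand side. In the gas phase the reaction energy of the tert-butyl member is -40.0 kcal/mol and that of the 1,3-dioxolan-2-yl member -38.9 kcal/mol: a difference of 1.1 kcal/mol, and the tert-butyl member lies lower. Taken in a conductor-like polarizable continuum model of acetonitrile, the reaction energy is -38.2 kcal/mol in the tert-butyl member's case and -38.2 kcal/mol in the 1,3-dioxolan-2-yl member's: to the tenth the two values agree, too close to call. Run the 1,3-dioxolan-2-yl member's reaction forwards and the tert-butyl member's backwards, on paper: the energy of that exchange is the 1,3-dioxolan-2-yl member's reaction energy less the tert-butyl member's. The shifts from the gas phase to the conductor-like model of acetonitrile are +1.8 kcal/mol (the tert-butyl member) and +0.7 kcal/mol (the 1,3-dioxolan-2-yl member); with its sign, the difference is +1.1 kcal/mol before and 0.0 kcal/mol after the change, 1.1 kcal/mol apart. For this class the count runs over 40 pairs, which draw on 41 reactions: a pair's difference changes by a median of 0.6 kcal/mol, against 1.2 kcal/mol for a reaction energy alone, both as sizes; in eight pairs out of ten the change is 0.8 kcal/mol or less; 29 pairs can be ranked in the gas phase, and in the conductor-like model of acetonitrile the ranking is unchanged in 26, reversed in none and lost, as too close, in 3; the pairs counted for the class include this pair. Looking ahead to the next pair of this class, the difference in the conductor-like model of acetonitrile can be put equal to the one in the gas phase, a rule that is off by 0.8 kcal/mol or less eight times out of ten; in 26 of the 29 ranked pairs the lower member stays the same; one reaction energy alone shifts by 1.2 kcal/mol in the median, at least double the 0.6 kcal/mol of a difference; the accuracy of the continuum model is not what these counts test. The rule, applied to this pair, misses by 1.1 kcal/mol, outside the 0.8 kcal/mol allowed; in the gas phase the lower reaction energy belongs to the tert-butyl member; in the conductor-like model of acetonitrile the call is too close.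

How often such an estimate holds was counted on some computed cases of the class; for further cases it may hold less often.

The gas-phase reaction energies are better taken from ωB97M-V/def2-TZVP, which on the same geometries gives -48.0 kcal/mol for the tert-butyl member and -47.0 kcal/mol for the 1,3-dioxolan-2-yl member.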